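The forecaster could see two drawn molecules and a list of the bonds that change, along with the level and the medium; it could see no number of the calculation. Partner A is `C[C:9](F)=[C:8]=O`, which bears C8 and C9, and partner B is `CCC[CH:3]=[O:2]`, which bears O2 and C3. In the drawn product a four-membered ring holds C3, C9, C8 and O2, with the methyl group and the fluorine on C9 and the propyl chain on C3. C9-C3 and C8-O2 are the two new bonds. What has to be known is how long these bonds are at the transition state, what that transition state looks like and how high the climb to it is. The drawing alone settles none of this. The questions ahead turn on bonds, and one convention comes before them: by bond order is meant the Wiberg bond order in the IAO basis, by charge the IAO charge, at B3LYP-D3(BJ)/def2-SVP.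

Start with the reasoning from the structures alone. The forecaster pictured O2 as the nucleophilic end of the aldehyde and C8 as its target. The fluorine on C9 was thought to sharpen the electrophilicity of C8. C9 was thought to carry the partial negative charge of the ketene fragment and to reach toward the electrophilic C3. From this one would expect C8-O2 to be well advanced at the transition state and C9-C3 to be still long. The forecaster reasoned that with no catalyst and no solvent the charge separation would find only modest relief, and that this should keep the barrier up. It expected the fluorine to lower the barrier somewhat against a plain ketene and the quaternary centre in the making to raise it. The forecaster pictured both fragments as bent and the ketene as no longer linear, and it concluded that the transition state should be central.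

What, then, are the lengths? Take the carbon-carbon bond to begin with: the optimised saddle point has C9-C3 at 2.58 Å at the transition state. The forecast of 2.30 Å for C9-C3 came out 0.28 Å too short. The carbon-oxygen bond needs the same check, and here the computed structure has C8-O2 at 1.65 Å. The forecast of 1.72 Å for C8-O2 came out 0.07 Å too long, which counts as a hit. A length at the saddle point needs an end point to be read against. The closed ring has C9-C3 at 1.55 Å at the product end of the path and C8-O2 at 1.36 Å.

How much bonding stands behind those lengths? That takes bond orders. The bond order of C9-C3 at the transition state, 0.21, is smaller than that of C8-O2, 0.55. The bonds within the partners count as well, and there the structure shows a bond order of 1.37 for C9-C8 at the transition state and a bond order of 1.39 for C3-O2. On the scale from reactants to product, C9-C3 stands at 23% of its change in bond order, while C8-O2 stands at 50% of its change in bond order. At the transition state, C8-O2 is further along than C9-C3. Is there a resting point on the way to the ring? The path runs in one stage. And where on that path does the saddle point stand? On average the two forming bonds stand at 36% of their change in bond order at the transition state, and the blind forecast that the transition state would be central does not hold: the transition state is early.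

Now to what this geometry costs. Before any energy can be quoted, a convention is needed: energies are given in electronic energy with zero-point energy at ωB97M-V/def2-TZVP//B3LYP-D3(BJ)/def2-SVP in the gas phase, unless something else is named, and a barrier is counted from the separated molecules. Two things have to be known here: the price of distorting each partner into its saddle-point shape, and the interaction between them. The electronic distortion energy of partner B at B3LYP-D3(BJ)/def2-SVP in the gas phase, 7.0 kcal/mol, is smaller than that of partner A, 22.3 kcal/mol. The 22.3 kcal/mol of electronic energy to distort partner A, the 7.0 kcal/mol of electronic energy to distort partner B and the electronic interaction energy of -14.1 kcal/mol between them add up to the barrier of 15.2 kcal/mol in electronic energy above the separated molecules at B3LYP-D3(BJ)/def2-SVP in the gas phase. The whole step needs its energy as well, and the calculation assigns it a -41.9 kcal/mol reaction energy in electronic energy with zero-point energy between the separate, relaxed molecules of the two sides at ωB97M-V/def2-TZVP//B3LYP-D3(BJ)/def2-SVP in the gas phase. One height remains to be named, and the computed value is a barrier of 21.5 kcal/mol in electronic energy with zero-point energy above the separated molecules at ωB97M-V/def2-TZVP//B3LYP-D3(BJ)/def2-SVP in the gas phase. The blind forecast of 28.0 kcal/mol for the barrier in electronic energy with zero-point energy above the separated molecules at ωB97M-V/def2-TZVP//B3LYP-D3(BJ)/def2-SVP in the gas phase came out 6.5 kcal/mol too high.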